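`c1ccc([S@@:8]([CH2:3][CH:6]=[CH2:9])=[O:5])cc1`

On the left, sulfur S8 carries three groups: a phenyl ring, the doubly bonded oxygen O5, and an allyl chain attached through its methylene carbon C3. From C3 the chain runs to the alkene carbon C6 and ends at the terminal methylene carbon C9. The step as drawn is `c1ccc([S@@:8]([CH2:3][CH:6]=[CH2:9])=[O:5])cc1>>c1ccc([S:8][O:5][CH2:9][CH:6]=[CH2:3])cc1`.

The step drawn here, read from left to right, is a [2,3]-sigmatropic rearrangement of an allylic sulfoxide or selenoxide (the Mislow-Evans type).

The starting material is an allyl phenyl sulfoxide, with S8 drawn as a stereocentre. The product is an allyl sulfenate ester: S8 holds the phenyl ring and a single bond to O5, and O5 holds the allyl chain through C9. The chain has no substituents, and C3, C6 and C9 carry only hydrogens beyond their bonds within the chain and to S8 or O5. New on the product side is the bond C9-O5, joining the oxygen to what was the terminal alkene carbon. Gone is the bond C3-S8, which tied the chain to sulfur. C6-C3 rises to a double bond, which makes C3 the terminal methylene carbon of the product. C9-C6 drops to a single bond. S8-O5 also drops to a single bond. The product as drawn has no stereocentre mark on S8, which now bears two groups.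

The comparison is of electronic energies in the gas phase; a reaction energy is the difference between the reactant and the product, each at its lowest located minimum; the geometries come from B3LYP-D3(BJ)/def2-SVP and stay the same at both levels. From B3LYP-D3(BJ)/def2-SVP to ωB97M-V/def2-TZVP this step's reaction energy goes from -9.5 kcal/mol to 0.4 kcal/mol, a shift of +9.9 kcal/mol; so the reaction energy changes sign with the level. In this class, with 139 steps counted, the same change of level shifts the reaction energy by +8.8 kcal/mol in the median, by +2.1 kcal/mol to +10.7 kcal/mol in eight of ten; among those counted, this step lies inside that span. On a further step of the class, the class's rule gives that step's reaction energy at ωB97M-V/def2-TZVP as the one at B3LYP-D3(BJ)/def2-SVP plus 8.8 kcal/mol, with a margin of 6.7 kcal/mol (how far that span reaches from its median); what the margin covers is the shift's spread among the counted steps, not the error of either level. Worked on this step, -9.5 kcal/mol plus 8.8 kcal/mol makes -0.7 kcal/mol, where ωB97M-V/def2-TZVP gives 0.4 kcal/mol; the difference, 1.1 kcal/mol, is inside the margin.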